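Only the drawn structures, the list of bonds that change, the level and the medium lay before the forecaster; the numbers of the calculation stayed out of its sight. The reaction as drawn is `C1CC1/[CH:5]=[S+:1]/[O-:8].COC(=O)[C:4]#[C:3]C(F)(F)F>>COC(=O)[C:4]1=[C:3](C(F)(F)F)[C@@H:5](C2CC2)[S:1][O:8]1`. The step drawn here, read from left to right, is a 1,3-dipolar cycloaddition of a sulfine (a thiocarbonyl oxide) to an alkyne. Partner A is `[O-:8]/[S+:1]=[CH:5]/C1CC1`, which bears S1, C5 and O8, and partner B is `COC(=O)[C:4]#[C:3]C(F)(F)F`, which bears C3 and C4.

Reading the drawing gives the frame of the problem. In partner A, C5 carries a cyclopropyl ring and a hydrogen, and it is doubly bonded to S1. S1 bears a formal positive charge, and O8, attached to S1, bears a formal negative charge. In partner B, a triple bond joins C3 and C4. C3 carries the trifluoromethyl group and C4 carries the ester group. Two bonds form, C5-C3 and O8-C4, and they close a ring of five atoms that runs through O8, S1, C5, C3 and C4. C5-S1 is double in partner A and single in the product, while C3-C4 is triple in partner B and double in the product.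

The forecaster judged C3 to be the electrophilic site of the alkyne, since it stood beta to the ester and carried the trifluoromethyl group. The forecaster pictured C5 as the nucleophilic terminus of the dipole, and it expected that carbon to engage C3 first. The forecaster expected the cyclopropyl group to help C5 a little through conjugation. C5-C3 should therefore be clearly more advanced at the transition state than O8-C4. The forecaster thought the oxygen terminus weakly nucleophilic, so O8-C4 should stay the longer of the two forming bonds. The forecaster inferred its barrier above the complex from a small frontier gap against a doubly activated alkyne. The forecaster expected a product much lower in energy and both forming bonds still long at the saddle point, and that should place the transition state early.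

In the calculation, the path runs in one stage, through a saddle point with a single imaginary frequency of 346i cm-1. The carbon end of the closing ring shows a C5-C3 distance of 2.25 Å at the transition state. The forecast of 2.20 Å for C5-C3 is 0.05 Å shorter than the calculated value and counts as a hit. The oxygen end shows an O8-C4 distance of 2.11 Å. The forecast of 2.55 Å for O8-C4 is 0.44 Å longer than the calculated value. The guess that O8-C4 would stay the longer forming bond does not hold. The finished ring has a C5-C3 distance of 1.52 Å at the product end of the path and an O8-C4 distance of 1.35 Å.

The next question is the height of the climb to this saddle point. For the energies, what follows is electronic energy at ωB97M-V/def2-TZVP on geometries from B3LYP-D3(BJ)/def2-SVP in the gas phase wherever nothing else is named, with each barrier counted from the complex of the two partners. The computed path has a barrier of 21.4 kcal/mol in electronic energy above the complex of the two partners at ωB97M-V/def2-TZVP//B3LYP-D3(BJ)/def2-SVP in the gas phase. The blind forecast of 14.0 kcal/mol for the barrier in electronic energy above the complex of the two partners at ωB97M-V/def2-TZVP//B3LYP-D3(BJ)/def2-SVP in the gas phase lies 7.4 kcal/mol under the calculated value. Across the whole step the calculation has a reaction energy in electronic energy between the minima at the two ends of the path at ωB97M-V/def2-TZVP//B3LYP-D3(BJ)/def2-SVP in the gas phase that comes to -51.7 kcal/mol.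

What remains is the state of the bonds and of the charge at the saddle point. Here the charges are IAO charges and the bond orders are of Wiberg's kind, in the IAO basis, at B3LYP-D3(BJ)/def2-SVP. The bond order of C5-C3 at the transition state, 0.32, and that of O8-C4, 0.29, are about the same. The bonds already present in the partners appear as C3-C4 with a bond order of 2.38 at the transition state, C5-S1 with a bond order of 1.33 and O8-S1 with a bond order of 1.16. Of the stretching of the two forming bonds in the imaginary mode, C5-C3 makes up 53%. Charge passes between the two molecules: partner A has given up 0.10 e of charge at the transition state, and partner B has taken up 0.10 e of charge at the transition state. On the oxygen terminus the computed path has -0.81 e on O8 at the reactant end of the path and then -0.68 e on O8 at the transition state. The carbon terminus of partner A carries -0.35 e on C5 at the reactant end of the path and then -0.25 e on C5 at the transition state.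

The position of the saddle point along the path is the last question. C5-C3 has covered 32% of the way to its product bond order, and O8-C4 has covered 26% of the way to its product bond order. The two forming bonds have made 29% of their change in bond order on average, with a synchronicity of 0.90 at the transition state. They are more evenly advanced than in the forecast, which put C5-C3 clearly ahead. The blind forecast that the transition state would be early holds: this is an early transition state.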